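`[BH3-:1][NH3+:5].C[C@H](C(F)F)[CH:9]=[O:7]`

Two bonds have to be made and two broken: H5-O7 and H1-C9 form; H5-N5 and B1-H1 break. The reaction as drawn is `[BH3-:1][NH3+:5].C[C@H](C(F)F)[CH:9]=[O:7]>>[BH2:1][NH2:5].C[C@H](C(F)F)[CH2:9][OH:7]`. The step drawn here, read from left to right, is a transfer of two hydrogens from an amine borane to a carbonyl group.

On the left, the amine borane has one boron, B1, joined to one nitrogen, N5. H1 is one of the three hydrogens on B1, and H5 is one of the three hydrogens on N5. As drawn, B1 carries a formal minus charge and N5 a formal plus charge. The partner is an aldehyde: C9 has a double bond to O7, and the carbon next to C9 bears a methyl group and a difluoromethyl group. That carbon is a stereocentre and keeps its four bonds as drawn.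

On the right, the former H1 is bonded to C9 and the former H5 to O7, so the aldehyde has become an alcohol, and C9-O7 drops to a single bond. B1 and N5 each carry two hydrogens, both atoms are neutral as drawn, and the two are still joined. One hydrogen goes from boron to carbon and the other from nitrogen to oxygen, so four heavy atoms take part: B1, N5, C9 and O7.

Two conventions come in here. Unless something else is named, an energy here is an electronic energy at B3LYP-D3(BJ)/def2-SVP in the gas phase, and a barrier is counted from the complex of the two partners. Charges are IAO charges and bond orders are Wiberg bond orders in the IAO basis.

Now follow the path from the reactant end, with an eye on H5 and H1: at 25% of the stretch of the path in which the bonds change the electronic energy at B3LYP-D3(BJ)/def2-SVP in the gas phase is 5.8 kcal/mol above the complex of the two partners, with H5-O7 at 1.61 Å (bond order 0.12), H1-C9 at 1.78 Å (0.14), H5-N5 at 1.05 Å (0.77), B1-H1 at 1.25 Å (0.81).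

Where on the way does the transition state lie? The transition state comes at 45% of the stretch of the path in which the bonds change.

How high is the top of the climb? The climb to that point comes out as a barrier of 8.0 kcal/mol in electronic energy above the complex of the two partners at B3LYP-D3(BJ)/def2-SVP in the gas phase. Beside it stands a barrier of 11.8 kcal/mol in electronic energy above the complex of the two partners at ωB97M-V/def2-TZVP//B3LYP-D3(BJ)/def2-SVP in the gas phase.

How far have the bonds come at that transition state? Judged by how far the bond changes have come at the transition state, 36% on average (under 40% early, over 60% late), the transition state is early; the per cent of the stretch says where it lies on the way, which is another measure.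

Do the two bonds at H5 change together or one after the other? Along the path H5-O7 and H5-N5 change together. Along the path the bonds change in one stage.

At the transition state, how do the two bonds at H1 stand against each other? B1-H1 and H1-C9 are about equally far along at the transition state.

And how do the two bonds that break stand against each other there? B1-H1 is further along than H5-N5 at the transition state.

Past the transition state, the atoms to look at are O7 and C9, the two that take up the hydrogens: at 76% of the stretch of the path in which the bonds change the electronic energy at B3LYP-D3(BJ)/def2-SVP in the gas phase is 9.3 kcal/mol below the complex of the two partners, with H5-O7 at 0.98 Å (bond order 0.75), H1-C9 at 1.12 Å (0.82), H5-N5 at 1.69 Å (0.13), B1-H1 at 1.72 Å (0.12).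

At 76% of that stretch the path is not yet at its end: the energy there lies 9.5 kcal/mol above the minimum at the product end of the path. The step has a reaction energy of -18.8 kcal/mol in electronic energy between the minima at the two ends of the path at B3LYP-D3(BJ)/def2-SVP in the gas phase.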